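Which bonds have to be made and broken in `N#CC[C@@H:4]1[C:2](=O)[CH:8]=[C:9]1Cl>>N#CC/[CH:4]=[C:9](\Cl)[CH:8]=[C:2]=O`? Start with the single bonds of the ring. C2-C4 breaks, and that is the one bond lost outright. What forms? Read the product and you find no pair of atoms joined that stood apart in the reactant. The rest is a change of order: C2-C8 rises to a double bond, C9-C4 rises to a double bond, and C8-C9 drops to a single bond.

Now walk round the reactant with me. It is a cyclobutenone, a four-membered ring holding one ketone group and one carbon-carbon double bond. C2 is the carbonyl carbon. C8 carries a hydrogen and is double-bonded to C9, which carries the chlorine. C4 links C9 to C2, and it bears a hydrogen and the cyanomethyl group.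

What does the cut at C2-C4 leave you with? Trace the open chain: C4, C9, C8, C2, then the oxygen. C2 carries two double bonds in the product, one to oxygen and one to C8. The product is a ketene. C4 is a stereocentre in the reactant, and in the product it is a doubly bonded carbon with no stereocentre left. The product as drawn has the cyanomethyl group and the chlorine on one side of the C9-C4 double bond.

Does any hydrogen change place? None does: C4 and C8 each keep their own. The chlorine stays on C9, and the cyano group stays on its methylene, which stays on C4. Count the double bonds, leaving the cyano group aside, and you get two in the reactant and three in the product.

How high is the barrier of this ring opening?

Each number in a solvent rests on single points at the gas-phase geometries, in electronic energy at B3LYP-D3(BJ)/def2-SVP, and is set against the gas phase; the barrier is counted from the minimum at the reactant end of the path; up to 0.5 kcal/mol counts as about the same. For this ring opening the calculation gives a barrier of 22.6 kcal/mol in the gas phase. With the conductor-like model, acetonitrile raises the barrier by 1.3 kcal/mol; toluene raises it by 0.8 kcal/mol. With SMD, acetonitrile raises the barrier by 1.8 kcal/mol; toluene raises it by 1.2 kcal/mol. For each solvent the two continuum models, the conductor-like one and SMD, give barriers within 0.5 kcal/mol of each other. Charges are IAO charges. The labelled atoms are the carbonyl carbon C2, C4 with the cyanomethyl group, C8 with its hydrogen and C9 with the chlorine; at them C2-C4 breaks, C2-C8 and C9-C4 rise to double bonds, and C8-C9 drops to a single bond. The labelled atoms bear 0.22 e more charge, whatever its sign, at the transition state than at the reactant end of the path. In every 100 steps computed alike whose labelled atoms bear over 0.10 e more charge, signs aside, at the transition state, acetonitrile in the conductor-like model lowers the barrier in 64, raises it in 16 and leaves it about the same in 20: this step belongs to the 16 with the higher barrier; in SMD acetonitrile raises this step's barrier.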